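Start from the left side of this reaction and look at which groups sit on the reacting atoms: `C=CC[N+:5](=[CH2:4])[O-:8].NC(=O)[CH:7]=[CH2:6]>>C=CC[N:5]1[CH2:4][CH2:6][C@@H:7](C(N)=O)[O:8]1`. Take `C=CC[N+:5](=[CH2:4])[O-:8]`. The nitrogen N5 carries a formal plus charge and three substituents: an allyl group, the oxygen O8 with a formal minus charge, and the methylene carbon C4, joined to N5 by a double bond. This partner is a nitrone. The allyl group has a carbon-carbon double bond of its own, so you have two double bonds between carbons on the page once the second partner is counted, and one more to the nitrogen. Which of them take part?

Now take `NC(=O)[CH:7]=[CH2:6]`, which is acrylamide. Its double bond joins C6, a methylene end, to C7, which carries one hydrogen and the primary amide group. So the reacting atoms on this side are a methylene carbon and a carbon with the amide group on it.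

What does the right side tell you? Read `C=CC[N:5]1[CH2:4][CH2:6][C@@H:7](C(N)=O)[O:8]1` atom by atom. C4 is now bonded to C6, and O8 is bonded to C7, so the amide group stands on the ring carbon next to the oxygen. The allyl group stays on N5 with its double bond as drawn, and it plays no part in the bond changes. The new ring is an isoxazolidine of five atoms, running N5, C4, C6, C7, O8, and the formal charges on N5 and O8 are gone. Two bonds form in this one step, and a single saddle point separates the partners from the ring.

What does that saddle point look like? There the reacting atoms form a ring of five atoms, and its shape is exo, with the amide carbonyl group s-cis to the reacting C6-C7 double bond. How high is the pass?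

Energies are electronic, at B3LYP-D3(BJ)/def2-SVP; the barrier is counted from the complex of the two partners; each number in a solvent rests on single points at the gas-phase geometries and is set against the gas phase; 0.5 kcal/mol or less counts as about the same. The calculation arrives at a barrier of 10.9 kcal/mol in the gas phase. The conductor-like model leaves the barrier unchanged to the tenth of a kcal/mol in acetonitrile and raises it by 0.1 kcal/mol in toluene: both count as about the same as in the gas phase. SMD lowers the barrier by 0.4 kcal/mol in acetonitrile and lowers it by 0.3 kcal/mol in toluene: both count as about the same as in the gas phase. Which of the two continuum models is used, the conductor-like one or SMD, moves the barrier by no more than 0.5 kcal/mol for either solvent. The charges are IAO charges. The labelled atoms are C4, N5 and O8 of the nitrone and C6 and C7 of the acrylamide: at them C4-C6 and O8-C7 form, C4-N5 drops to a single bond, and C6-C7 drops to a single bond. Signs aside, the labelled atoms bear 0.22 e less charge at the transition state than at the reactant end of the path. Of every 100 steps computed alike whose labelled atoms bear over 0.10 e less charge, signs aside, at the transition state, acetonitrile in the conductor-like model lowers the barrier in 31, leaves it about the same in 36 and raises it in 33: this step is one of the 36 with about the same barrier; in SMD acetonitrile leaves this step's barrier about the same.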